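One cyano group on each partner, each right on a reacting carbon: `N#C[C:8]1=[CH:9][CH:6]=[CH:3]C1.N#C[C:1]#[CH:4]>>N#C[C@:8]12C[C@H:3]([CH:6]=[CH:9]1)[CH:4]=[C:1]2C#N`. As drawn, from left to right, this step is a Diels-Alder reaction with an alkyne as the dienophile. The ring on the left, `N#C[C:8]1=[CH:9][CH:6]=[CH:3]C1`, has five carbons: the diene C8, C9, C6, C3, plus an unlabelled methylene carbon bonded to both C3 and C8. Its double bonds are C8-C9 and C6-C3, with C9-C6 single between them. C8 carries the cyano group, C3 a hydrogen. The alkyne, `N#C[C:1]#[CH:4]`, has the other cyano group on C1 and a hydrogen on C4. The product, `N#C[C@:8]12C[C@H:3]([CH:6]=[CH:9]1)[CH:4]=[C:1]2C#N`, is a bicycle. Two bonds are new: C8-C1 and C3-C4. They close a six-membered ring, C8, C9, C6, C3, C4, C1, and the methylene carbon bridges C8 and C3 across it. C8-C9 and C6-C3 each drop to a single bond, and C9-C6 rises to a double bond. C1-C4 drops from a triple to a double bond. In the product C8 has four carbon neighbours: the cyano carbon, the methylene carbon, C9 and C1. C3 has three carbon neighbours and a hydrogen. The two cyano groups now sit on adjacent carbons, C8 and C1. Each reaction energy is taken between the separate, relaxed molecules of the two sides; the energies are electronic, in the gas phase; one set of geometries, optimised at B3LYP-D3(BJ)/def2-SVP, serves both levels. The reaction energy of this step is -29.5 kcal/mol at M06-2X/def2-TZVP, -34.1 kcal/mol at ωB97M-V/def2-TZVP: a shift of -4.6 kcal/mol. Among the 121 steps counted for this class, the same change of level shifts the reaction energy by -4.1 kcal/mol in the median, by -5.1 kcal/mol to -3.3 kcal/mol in eight of ten; this step, one of those counted, lies inside that span. Given a further step of the class, take 4.1 kcal/mol off the value at M06-2X/def2-TZVP, and the result estimates that step's reaction energy at ωB97M-V/def2-TZVP; 1.0 kcal/mol is the margin, as far as that span reaches from the median; the margin tells how well the one level can stand in for the other in this class, not how accurate either is. For this step the rule yields -29.5 kcal/mol less 4.1 kcal/mol, that is -33.6 kcal/mol; the calculation at ωB97M-V/def2-TZVP has -34.1 kcal/mol, a gap of 0.5 kcal/mol, inside the margin.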